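`C[N:10]1[C:2](=[O:3])[C:4](=[O:9])[CH:8]=[C:7]1c1ccc(-c2ccco2)cc1`

Which bonds have to break in this ring, and how high is the barrier on the way?

N10-C2 and C2-C4 are the two bonds that have to break in `C[N:10]1[C:2](=[O:3])[C:4](=[O:9])[CH:8]=[C:7]1c1ccc(-c2ccco2)cc1>>C/[N:10]=[C:7](\c1ccc(-c2ccco2)cc1)[CH:8]=[C:4]=[O:9].[C-:2]#[O+:3]`. Let us read the left side of the arrow slowly. The five-membered ring runs from N10 to C2, on to C4, C8 and C7, and back to N10. N10 carries a methyl group, and C7 carries a phenyl ring with a furan ring at its para position. C2 and C4 are neighbours, and each holds a carbonyl oxygen, O3 on C2 and O9 on C4. C8 carries the one ring hydrogen and is doubly bonded to C7. C2 stands between N10 and C4, so both breaking bonds end at the same carbon.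

As drawn, from left to right, this step is a loss of carbon monoxide from a pyrrole-2,3-dione to an imidoylketene.

On the right side of the arrow, C2 and O3 have left the ring as `[C-]#[O+]`. All the other atoms stay in one open chain, `C/[N:10]=[C:7](/[CH:8]=[C:4]=[O:9])c1ccc(-c2ccco2)cc1`. In that chain N10-C7 rises to a double bond, C4-C8 rises to a double bond, and C8-C7 drops to a single bond; in the carbon monoxide, C2-O3 rises to a triple bond. The methyl group, the phenyl ring and the furan ring appear on both sides unchanged.

The drawing leaves open the height of the path and the place of its transition state; the calculation speaks to both. Throughout, the level is B3LYP-D3(BJ)/def2-SVP in the gas phase and the energies are given in electronic energy, unless something else is named; a barrier is counted from the minimum at the reactant end of the path. By bond order is meant the Wiberg bond order in the IAO basis, by charge the IAO charge.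

Start at C2 and its two ring bonds: 1% into the stretch of the path in which the bonds change, the electronic energy at B3LYP-D3(BJ)/def2-SVP in the gas phase stands at 8.6 kcal/mol above the minimum at the reactant end of the path; N10-C2 is 1.42 Å long (bond order 1.08), C2-C4 is 1.71 Å long (0.78).

Where does the transition state lie? The transition state comes at 57% of the stretch of the path in which the bonds change. Stay with N10-C2 and C2-C4 there: 57% into the stretch of the path in which the bonds change, the electronic energy at B3LYP-D3(BJ)/def2-SVP in the gas phase stands at 45.8 kcal/mol above the minimum at the reactant end of the path; N10-C2 is 2.08 Å long (bond order 0.33), C2-C4 is 2.31 Å long (0.22).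

And how high is the barrier? The crest of the path comes out as a 45.8 kcal/mol barrier in electronic energy above the minimum at the reactant end of the path at B3LYP-D3(BJ)/def2-SVP in the gas phase, next to a 43.5 kcal/mol barrier in electronic energy above the minimum at the reactant end of the path at ωB97M-V/def2-TZVP//B3LYP-D3(BJ)/def2-SVP in the gas phase.

How far have the bond changes come at the transition state? Judged by how far the bond changes have come, the transition state is late. The path has a single stage.

Now look once more at C2 and its bonds to N10 and C4: 98% into the stretch of the path in which the bonds change, the electronic energy at B3LYP-D3(BJ)/def2-SVP in the gas phase stands at 42.1 kcal/mol above the minimum at the reactant end of the path; N10-C2 is 2.48 Å long (bond order 0.12), C2-C4 is 2.84 Å long (0.03). The point at 98% of that stretch is not the path's end: its energy stands 3.4 kcal/mol above the minimum at the product end of the path. The step comes with a 38.7 kcal/mol reaction energy in electronic energy between the minima at the two ends of the path at B3LYP-D3(BJ)/def2-SVP in the gas phase. With the geometries unchanged, a better level, ωB97M-V/def2-TZVP, gives this step a reaction energy of +29.3 kcal/mol.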